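Which bonds have to be made and broken in `O=[C:1]1[O:6][C@H:11]2[CH:7]=[CH:8][C@:5]1(Cl)[C:4](C1CC1)=[CH:2]2>>O=[C:1]=[O:6].Cl[c:5]1[cH:8][cH:7][cH:11][cH:2][c:4]1C1CC1`? The step drawn here, read from left to right, is a retro-Diels-Alder loss of carbon dioxide from the bicyclic adduct of a 2-pyrone and an alkyne. C5-C1 and C11-O6 are the two that break. Every bond on the product side joins atoms already bonded in the reactant, and what is new there is bond order. The reactant, `O=[C:1]1[O:6][C@H:11]2[CH:7]=[CH:8][C@:5]1(Cl)[C:4](C1CC1)=[CH:2]2`, is a bicycle with two bridgehead carbons, C5 and C11, joined by three bridges of two atoms each: C1 with O6, C8 with C7, and C4 with C2. C5 carries chlorine and C11 carries hydrogen. C1 is a carbonyl carbon, and its carbonyl oxygen is the one oxygen in the reactant beyond O6. C4 carries the cyclopropyl group, and C2 carries hydrogen. One product, `O=[C:1]=[O:6]`, is carbon dioxide, made of C1, O6 and the carbonyl oxygen; in it O6-C1 rises to a double bond. The other product, `Cl[c:5]1[cH:8][cH:7][cH:11][cH:2][c:4]1C1CC1`, is a benzene ring of six carbons, C5, C8, C7, C11, C2 and C4, with chlorine and the cyclopropyl group on the adjacent carbons C5 and C4. C5-C8, C5-C4, C7-C11 and C11-C2 are single in the reactant and gain double-bond character in that ring. C8-C7 and C4-C2, drawn double in the reactant, are bonds of the same benzene ring on the product side. A single level serves throughout, B3LYP-D3(BJ)/def2-SVP in the gas phase, for geometries and harmonic frequencies too; in this class one molecule becomes two; a reaction energy here is the product side's energy less the reactant side's, taken between the separate, relaxed molecules of the two sides. This step has an electronic reaction energy of -50.3 kcal/mol; with zero-point energy it stands at -52.1 kcal/mol: a correction of -1.8 kcal/mol. Zero-point energy is what vibrations hold even at absolute zero; two molecules made from one have fewer vibrations together than the one had. Over 8,144 computed steps of every class in which one molecule becomes two (up to 24 non-hydrogen atoms), the corrections have their median at -3.8 kcal/mol; -5.0 kcal/mol to -2.4 kcal/mol holds four in five; for a step whose class is not counted, that gives: electronic reaction energy less 3.8 kcal/mol, margin 1.4 kcal/mol. The 367 steps counted for this class have their median correction at -2.1 kcal/mol, and four in five of the corrections lie between -2.4 kcal/mol and -1.6 kcal/mol; this step's own correction lies inside that range. To estimate the reaction energy with zero-point energy of a further step of this class, take 2.1 kcal/mol off its electronic reaction energy and allow 0.5 kcal/mol (how far that range reaches from its median); it is the correction's spread that the margin measures: how accurate the reaction energy is at this level is another matter. For this step the coarser estimate is -54.1 kcal/mol, the computed value -52.1 kcal/mol: 2.0 kcal/mol away, outside the coarser rule's margin of 1.4 kcal/mol. With the class's median instead, -50.3 kcal/mol less 2.1 kcal/mol makes -52.4 kcal/mol, 0.3 kcal/mol away from the computed -52.1 kcal/mol, inside the class's margin of 0.5 kcal/mol; here the class's rule comes nearer.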